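`COC(=O)C[C:5]1=[CH:10][CH:9]=[CH:2][CH2:3][S:8](=O)(=O)[CH2:4]1>>COC(=O)C[C:5](/[CH:10]=[CH:9]\[CH:2]=[CH2:3])=[CH2:4].O=[S:8]=O`

`CO[C:5]1=[CH:10][CH:9]=[CH:2][CH2:3][S:8](=O)(=O)[CH2:4]1>>CO[C:5](/[CH:10]=[CH:9]\[CH:2]=[CH2:3])=[CH2:4].O=[S:8]=O`

One class holds both reactions shown: taken from left to right as drawn, either one is a cheletropic loss of sulfur dioxide from a 2,7-dihydrothiepine 1,1-dioxide to a hexa-1,3,5-triene whose middle double bond is cis along the chain.

The (methoxycarbonyl)methyl member and the methoxy member share one framework: on the left-hand side stands a seven-membered ring of six carbon atoms and S8, in the sequence C5, C10, C9, C2, C3, S8, C4, with two oxygen atoms on S8 and double bonds at C10-C5 and C2-C9. On the right-hand side of each stand two molecules: sulfur dioxide, which holds S8, and an open chain running from C3 through C2, C9, C10 and C5 to C4. The C3-S8 and C4-S8 bonds break. C3-C2, C9-C10 and C5-C4 each rise to a double bond, and C2-C9 and C10-C5 each drop to a single bond. The one group that is changed stands on C5, on both sides of each reaction: a (methoxycarbonyl)methyl group in the (methoxycarbonyl)methyl member, a methoxy group in the methoxy member. C5 is thus itself an atom whose bonds change, though it has no bond to S8. On the left-hand side the group stands next to C4, the atom that holds S8. On the right-hand side it stands one position in from the methylene end C4 of the chain.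

A reaction energy is, for both members, the difference between the separate, relaxed molecules of the two sides, left-hand side subtracted from right-hand side; in the solvent model no structure is relaxed again: reactants and products stand as optimised in the gas phase; which member has the lower, that is the more negative, reaction energy is said only for differences above 1.0 kcal/mol; only the medium changes; the reaction energies stay electronic and at B3LYP-D3(BJ)/def2-SVP.

The (methoxycarbonyl)methyl member has a reaction energy of 18.6 kcal/mol in the gas phase, the methoxy member one of 12.8 kcal/mol: a difference of 5.8 kcal/mol, and the methoxy member lies lower.

In a conductor-like polarizable continuum model of acetonitrile the reaction energy of the (methoxycarbonyl)methyl member is 19.6 kcal/mol and that of the methoxy member 15.8 kcal/mol: the methoxy member is lower in reaction energy by 3.8 kcal/mol.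

On paper, the methoxy member's reaction forwards and the (methoxycarbonyl)methyl member's backwards add up to an exchange, whose energy is the methoxy member's reaction energy less the (methoxycarbonyl)methyl member's.

The shifts from the gas phase to the conductor-like model of acetonitrile are +1.0 kcal/mol (the (methoxycarbonyl)methyl member) and +3.0 kcal/mol (the methoxy member); the difference between the two changes by 2.0 kcal/mol, from -5.8 kcal/mol to -3.8 kcal/mol.

For 128 counted pairs from 92 reactions of the class, by size, reaction energies shift by 3.0 kcal/mol in the median and differences change by 0.4 kcal/mol; eight in ten differences change by no more than 0.7 kcal/mol; a lower member can be named in the gas phase in 82 pairs: in the conductor-like model of acetonitrile the same member is lower in 70, the other in none, and the call is too close in 12; this pair was itself counted for the class.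

Looking ahead to the next pair of this class, take the difference as it stands in the gas phase and use that value in the conductor-like model of acetonitrile: eight pairs out of ten stay within 0.7 kcal/mol; the lower member stays the lower in 70 of 82 pairs that can be ranked; single reaction energies are shifted at least twice as much, 3.0 kcal/mol against 0.4 kcal/mol in the median; agreement between the two settings is counted; the accuracy of the continuum model is a separate matter.

In this pair the difference changes by 2.0 kcal/mol, outside the rule's 0.7 kcal/mol; and the methoxy member keeps the lower reaction energy from the gas phase to the conductor-like model of acetonitrile.

How often such an estimate holds was counted on some computed cases of the class; for further cases it may hold less often.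

With the geometries unchanged, a better level, ωB97M-V/def2-TZVP, gives gas-phase reaction energies of +25.0 kcal/mol for the (methoxycarbonyl)methyl member and +21.4 kcal/mol for the methoxy member.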